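`C[C:2](=[CH2:7])[CH2:8][S@:5](C)=[N:9]C(=O)c1cccc(Cl)c1`

Which groups sit on the reacting atoms? S5 carries a methyl group, the nitrogen N9 and the carbon C8. N9 bears an aroyl group with a chlorine on its ring. C8 links S5 to C2, and C2 carries a methyl group and a double bond to the methylene end C7. The step as drawn is `C[C:2](=[CH2:7])[CH2:8][S@:5](C)=[N:9]C(=O)c1cccc(Cl)c1>>C[C:2]([CH2:7][N:9](C(=O)c1cccc(Cl)c1)[S:5]C)=[CH2:8]`.

The step drawn here, read from left to right, is a [2,3] rearrangement of an allyl sulfilimine to an N-allyl sulfenamide.

Which bonds must change? C7-N9 forms and C8-S5 breaks, C2-C8 rises to a double bond, and C7-C2 and S5-N9 each drop to a single bond. The forecaster reasoned that the methyl group on C2 would stabilise positive character at that carbon and lower the barrier. The forecaster expected the aroyl group on N9 to temper the nucleophilicity of nitrogen and raise the barrier. The forecaster reasoned that trading the ylide-like sulfur-nitrogen linkage for a neutral sulfur on an amide nitrogen would release energy. It expected the strong carbon-nitrogen bond to add to that drive.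

What has to be fixed before any height means something? The convention does: unless the sentence names something else, read every energy as electronic energy at ωB97M-V/def2-TZVP on geometries from B3LYP-D3(BJ)/def2-SVP in the gas phase and every barrier as measured from the reactant at its lowest located minimum. The calculation places the saddle point at a barrier of 27.2 kcal/mol above the reactant at its lowest located minimum, in electronic energy at ωB97M-V/def2-TZVP//B3LYP-D3(BJ)/def2-SVP in the gas phase. The blind forecast of 22.0 kcal/mol for the barrier in electronic energy above the reactant at its lowest located minimum at ωB97M-V/def2-TZVP//B3LYP-D3(BJ)/def2-SVP in the gas phase was 5.2 kcal/mol too low.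

Is that height tied to the bare electronic energy? Adding zero-point energy gives a barrier of 26.2 kcal/mol above the reactant at its lowest located minimum, in electronic energy with zero-point energy at ωB97M-V/def2-TZVP//B3LYP-D3(BJ)/def2-SVP in the gas phase. Enthalpy comes to a barrier of 26.0 kcal/mol above the reactant at its lowest located minimum, in enthalpy at ωB97M-V/def2-TZVP//B3LYP-D3(BJ)/def2-SVP in the gas phase. The next kind of energy brings a barrier of 26.9 kcal/mol above the reactant at its lowest located minimum, in free energy (harmonic, 1 atm) at ωB97M-V/def2-TZVP//B3LYP-D3(BJ)/def2-SVP in the gas phase. The treatment of low modes after Grimme gives each vibration an entropy between that of a harmonic oscillator and that of a free rotor, closer to the rotor the softer the vibration, and keeps zero-point energy and enthalpy harmonic. With that treatment the calculation has a barrier of 26.6 kcal/mol above the reactant at its lowest located minimum, in free energy (low modes after Grimme, 1 atm) at ωB97M-V/def2-TZVP//B3LYP-D3(BJ)/def2-SVP in the gas phase. What does the standard state do? The harmonic treatment then gives a barrier of 26.9 kcal/mol above the reactant at its lowest located minimum, in free energy (harmonic, 1 M) at ωB97M-V/def2-TZVP//B3LYP-D3(BJ)/def2-SVP in the gas phase.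

And the level of theory? One set of structures, the saddle point and the minima on both sides as optimised at B3LYP-D3(BJ)/def2-SVP, gives a barrier in electronic energy above the reactant at its lowest located minimum in the gas phase of 15.8 kcal/mol at B3LYP-D3(BJ)/def2-SVP, 22.5 kcal/mol at M06-2X/6-31G(d), 23.4 kcal/mol at PBE0-D3(BJ)/def2-TZVP, 26.7 kcal/mol at ωB97X-D/def2-TZVP and 27.2 kcal/mol at ωB97M-V/def2-TZVP.

What of the medium? For acetonitrile, at B3LYP-D3(BJ)/def2-SVP, in electronic energy, a conductor-like polarizable continuum model of acetonitrile in place of the gas phase raises the barrier, counted from the reactant at its lowest located minimum, by 1.9 kcal/mol.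

Where does the step lead? The path ends at a reaction energy of -18.2 kcal/mol between the minima at the two ends of the path, in electronic energy at ωB97M-V/def2-TZVP//B3LYP-D3(BJ)/def2-SVP in the gas phase. The blind forecast of -25.0 kcal/mol for the reaction energy in electronic energy between the reactant and the product, each at its lowest located minimum at ωB97M-V/def2-TZVP//B3LYP-D3(BJ)/def2-SVP in the gas phase was 8.3 kcal/mol too low.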